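`CC(=O)OCC[C@@:2]1([O:3]C)[N:8]=[N:4]1`

C2-N8 and C2-N4 are the two bonds that have to break in `CC(=O)OCC[C@@:2]1([O:3]C)[N:8]=[N:4]1>>CC(=O)OCC[C:2][O:3]C.[N:8]#[N:4]`, and the drawing marks none that forms. The step drawn here, read from left to right, is a loss of dinitrogen from a diazirine to a carbene. The reactant, `C[O:3][C:2]1(CCOC(C)=O)[N:8]=[N:4]1`, holds a three-membered ring of C2, N8 and N4, with a double bond between the two nitrogen atoms. C2 is the one carbon of this ring, and it carries two substituents outside the ring: a methoxy group bound through O3, and a chain of two methylene carbons that ends at the oxygen of an acetate ester. N8 and N4 carry no further substituents. With C2-N8 and C2-N4 broken, N8 and N4 leave C2 as one molecule, `[N:8]#[N:4]`, in which the double bond of the ring has become the triple bond N8-N4. The other product, `C[O:3][C:2]CCOC(C)=O`, is the carbene: C2 there has two neighbours, O3 and a methylene carbon of the chain, and bears no formal charge. Every barrier is taken from the reactant at its lowest located minimum; the structures are the gas-phase ones throughout, and a solvent model is laid on them in single-point calculations; every barrier here is an electronic energy at B3LYP-D3(BJ)/def2-SVP. The barrier of this step is 27.7 kcal/mol in a conductor-like polarizable continuum model of acetonitrile, 28.4 kcal/mol in the SMD (solvation model based on density) continuum model of acetonitrile, a shift of +0.7 kcal/mol with the change of model. Among the steps counted for the class, 105 in all, the median of the shifts is +0.6 kcal/mol, and +0.1 kcal/mol to +1.0 kcal/mol is the span of eight in ten; this step, itself counted, lies within that span. Where a further step of this class comes in, the barrier in the SMD model of acetonitrile is estimated as the one in the conductor-like model of acetonitrile plus 0.6 kcal/mol, in most cases within 0.5 kcal/mol, the farthest that the span runs from its median; what the margin covers is the shift's spread among the counted steps, not a model's error; more than half of the median shift is margin here (0.5 kcal/mol of 0.6 kcal/mol): the direction carries to a further step, the size much less so. Carried out on this step, the rule gives 27.7 kcal/mol plus 0.6 kcal/mol, that is 28.3 kcal/mol, while the SMD model of acetonitrile gives 28.4 kcal/mol; the gap, 0.1 kcal/mol, lies inside the margin; without the 0.6 kcal/mol of the rule the gap is 0.7 kcal/mol.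

How often such an estimate holds was counted on some computed cases of the class; for further cases it may hold less often.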